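I read the drawing: `O=[N+]([O-])c1ccc([C:9]#[N+:8][CH2-:7])cc1.FC(F)[C:4]#[CH:2]>>O=[N+]([O-])c1ccc([C:9]2=[N:8][CH2:7][CH:2]=[C:4]2C(F)F)cc1`. C9 carries the benzene ring with the nitro group. N8 stands between C9 and C7 and bears a formal positive charge. C7 is a methylene end with a formal negative charge. On the alkyne, C4 carries the difluoromethyl group and C2 carries a hydrogen. C9-C4 and C7-C2 are the two new bonds. The product holds a five-membered ring.

As drawn, from left to right, this step is a 1,3-dipolar cycloaddition of a nitrile ylide to an alkyne.

Now my questions. How high is the barrier of this step? In which kind of energy do I quote it? From which zero do I count it? I fix my convention before anything else. Energies are given in electronic energy at ωB97M-V/def2-TZVP//B3LYP-D3(BJ)/def2-SVP in the gas phase, unless something else is named, and a barrier is counted from the separated molecules.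

In the bare electronic energy, the calculation gives a 2.7 kcal/mol barrier in electronic energy above the separated molecules at ωB97M-V/def2-TZVP//B3LYP-D3(BJ)/def2-SVP in the gas phase. With zero-point energy I write down a 3.6 kcal/mol barrier in electronic energy with zero-point energy above the separated molecules at ωB97M-V/def2-TZVP//B3LYP-D3(BJ)/def2-SVP in the gas phase. In enthalpy the step carries a 3.3 kcal/mol barrier in enthalpy above the separated molecules at ωB97M-V/def2-TZVP//B3LYP-D3(BJ)/def2-SVP in the gas phase. In free energy the saddle point has a 16.3 kcal/mol barrier in free energy (harmonic, 1 atm) above the separated molecules at ωB97M-V/def2-TZVP//B3LYP-D3(BJ)/def2-SVP in the gas phase.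

The treatment after Grimme gives each vibration an entropy between that of a harmonic oscillator and that of a free rotor, closer to the rotor the softer the vibration, while zero-point energy and enthalpy stay harmonic. With that treatment I get a 17.1 kcal/mol barrier in free energy (low modes after Grimme, 1 atm) above the separated molecules at ωB97M-V/def2-TZVP//B3LYP-D3(BJ)/def2-SVP in the gas phase.

I change the standard state and keep both treatments of the vibrations in view. The harmonic count comes to a 14.4 kcal/mol barrier in free energy (harmonic, 1 M) above the separated molecules at ωB97M-V/def2-TZVP//B3LYP-D3(BJ)/def2-SVP in the gas phase. The count after Grimme comes to a 15.2 kcal/mol barrier in free energy (low modes after Grimme, 1 M) above the separated molecules at ωB97M-V/def2-TZVP//B3LYP-D3(BJ)/def2-SVP in the gas phase.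

So far I count from the separated molecules. Where else can the count start? The two partners also form a complex, and the path begins at that minimum. Counted from there, I have a 7.2 kcal/mol barrier in electronic energy above the complex of the two partners at ωB97M-V/def2-TZVP//B3LYP-D3(BJ)/def2-SVP in the gas phase. The same saddle point carries a 10.0 kcal/mol barrier in free energy (harmonic, 1 M) above the complex of the two partners at ωB97M-V/def2-TZVP//B3LYP-D3(BJ)/def2-SVP in the gas phase. With the low modes after Grimme it carries an 8.8 kcal/mol barrier in free energy (low modes after Grimme, 1 M) above the complex of the two partners at ωB97M-V/def2-TZVP//B3LYP-D3(BJ)/def2-SVP in the gas phase.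

How far apart do the two zeros lie? Counted from the complex of the two partners the barrier in electronic energy at B3LYP-D3(BJ)/def2-SVP in the gas phase is 6.8 kcal/mol higher than counted from the separated molecules. The depth of the complex is no sharp number here: in a double-zeta basis close partners borrow each other's basis functions, and that lowers both the complex and the transition state by a few kcal/mol against the separated molecules.

Now I follow the step to its end, the ring. The step has a reaction energy of -91.2 kcal/mol in electronic energy between the minima at the two ends of the path at B3LYP-D3(BJ)/def2-SVP in the gas phase. It also has a reaction energy of -96.5 kcal/mol in electronic energy between the minima at the two ends of the path at ωB97M-V/def2-TZVP//B3LYP-D3(BJ)/def2-SVP in the gas phase.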